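The bonds to make and break go by the labels on the reacting atoms of this reaction: `[NH:9]=[CH2:6].N#C[C:4](=O)[OH:2]>>N#C[C:4](=O)[NH:9][CH2:6][OH:2]`. The bonds that change in this step: a carbon-nitrogen bond forms, a carbon-oxygen bond forms, a carbon-oxygen bond breaks and a carbon-nitrogen double bond becomes a single bond; the members of its class, steps that start from two molecules, drawn from a public data set and recomputed here, share this pattern. For the class it counts which bonds change and which of them share an atom, nothing else in the molecules; no member has more than 10 non-hydrogen atoms.

For a synthetic chemist this is an amide made straight from an acid and an imine, with no coupling reagent in the drawing. One molecule is methanimine, an imine with hydrogens as its only substituents: C6 is a methylene end, double-bonded to N9, and N9 carries one hydrogen. The other is cyanoformic acid: its carbon C4 bears a cyano group, a carbonyl oxygen and the hydroxyl oxygen O2, and O2 carries one hydrogen. Both molecules are neutral as drawn. N9 forms a new bond to C4, C6 forms a new bond to O2, the C4-O2 bond breaks, and C6-N9 drops to a single bond. At the saddle point the reacting atoms C4, O2, C6 and N9 form a ring of four atoms. The product is an amide: C4 now bears N9 in place of O2, N9 now bears C4 and C6, and C6 now bears a hydroxyl group through O2.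

Counted from the separated molecules: electronic energies, gas phase, geometries from B3LYP-D3(BJ)/def2-SVP throughout. This step's barrier is 45.1 kcal/mol at B3LYP/def2-SVP and 41.2 kcal/mol at B3LYP-D3(BJ)/def2-SVP: it moves by -3.9 kcal/mol. Of its class 70 steps are computed alike: for them that move has a median of -5.7 kcal/mol, and eight of ten lie between -7.2 kcal/mol and -4.4 kcal/mol: this step lies over the upper end of that span. What to allow for on a next step of this class computed alike: 1.5 kcal/mol around the barrier at B3LYP/def2-SVP with the class's median added, as in eight of ten or more of these steps. This step's own barriers, 45.1 kcal/mol at B3LYP/def2-SVP and 41.2 kcal/mol at B3LYP-D3(BJ)/def2-SVP, differ by 3.9 kcal/mol; with the median added the sum reads 39.4 kcal/mol and misses by 1.8 kcal/mol: outside the allowance. This step is itself among the 70 steps counted.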